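Which bonds have to be made and broken in `Brc1ccc([C:3]#[CH:9])cc1.C[B:5](C)[Cl:2]>>C[B:5](C)/[CH:9]=[C:3](/c1ccc(Br)cc1)[Cl:2]`, and how high is the barrier of this step?

Two bonds have to be made, C9-B5 and C3-Cl2, and one has to be broken, B5-Cl2. The step drawn here, read from left to right, is a haloboration of an alkyne, boron and the halogen adding to one side over four centres.

Start with the alkyne `[CH:9]#[C:3]c1ccc(Br)cc1`. Its triple bond joins C9 and C3. C9 is the terminal carbon and carries one hydrogen; C3 is the inner carbon and carries a benzene ring, which has a bromine atom at the position para to C3. The partner `C[B:5](C)[Cl:2]` is a boron chloride. Its B5 carries two methyl groups and Cl2, three substituents in all. New in the product `C[B:5](C)/[CH:9]=[C:3](\[Cl:2])c1ccc(Br)cc1` are the bonds C9-B5 and C3-Cl2: C9 now bears the dimethylboryl group and its hydrogen, C3 bears Cl2 and the bromophenyl ring, and C9-C3 is a double bond, with B5 and Cl2 on the same side of it.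

Electronic energies in the gas phase, barriers from the separated molecules; both levels on geometries from B3LYP-D3(BJ)/def2-SVP. This step's barrier is 11.1 kcal/mol at B3LYP-D3(BJ)/def2-SVP and 15.6 kcal/mol at ωB97M-V/def2-TZVP: it moves by +4.5 kcal/mol. Over 53 steps of the class, computed alike, that change has a median of +4.2 kcal/mol; its middle eight tenths run from +2.6 kcal/mol to +4.9 kcal/mol: this step lies inside that span. For a next step of this class computed alike, add the class's median to its barrier at B3LYP-D3(BJ)/def2-SVP and allow 1.6 kcal/mol either way for the barrier at ωB97M-V/def2-TZVP: in the class itself that held for eight of ten or more of the steps. 4.5 kcal/mol is this step's miss with nothing added, 0.3 kcal/mol its miss with the median added (11.1 kcal/mol gives 15.3 kcal/mol, against 15.6 kcal/mol at ωB97M-V/def2-TZVP); the second is within the allowance. This step does not belong to the 53 steps counted.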